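`CC(=O)[N-:3]/[N+:2](C)=[N:8]/C.c1coc([C:5]#[CH:7])c1`

N8-C5 and N3-C7 are the bonds to look for in `CC(=O)[N-:3]/[N+:2](C)=[N:8]/C.c1coc([C:5]#[CH:7])c1>>CC(=O)[N:3]1[N:2](C)[N:8](C)[C:5](c2ccco2)=[CH:7]1`. As drawn, from left to right, this step is a 1,3-dipolar cycloaddition of an azimine to an alkyne. One reactant, `C/[N:8]=[N+:2](\C)[N-:3]C(C)=O`, is an open chain of three nitrogens. N8, at one end of the chain, bears a methyl group and is double-bonded to the central N2. N2 bears a methyl group of its own and the formal positive charge. N3, at the other end, bears an acetyl group and the formal negative charge. The other reactant, `[CH:7]#[C:5]c1ccco1`, is a furan with an ethynyl group on the ring carbon next to the oxygen. C5 is the alkyne carbon attached to that ring, and C7 is the alkyne end, which bears one hydrogen. The product, `CC(=O)[N:3]1[CH:7]=[C:5](c2ccco2)[N:8](C)[N:2]1C`, is a neutral five-membered ring of three nitrogens and two carbons. Two bonds form, and both are new on the product side. C5 bears the furan ring, and its new partner is N8, the nitrogen with the methyl group at the end of the chain. C7 bears the hydrogen, and its new partner is N3, the nitrogen with the acetyl group. No bond is gone outright. N8-N2 drops to a single bond. C5-C7 is a triple bond on the reactant side and a double bond on the product side. Neither formal charge remains in the product. Going round the ring, N3 is bonded to N2, N2 to N8, N8 to C5, C5 to C7, and C7 back to N3. The comparison is of electronic energies in the gas phase; one set of geometries, optimised at B3LYP-D3(BJ)/def2-SVP, serves both levels; a reaction energy is the difference between the separate, relaxed molecules of the two sides. This step's reaction energy is -61.4 kcal/mol at B3LYP/def2-SVP and -69.7 kcal/mol at B3LYP-D3(BJ)/def2-SVP; that is a shift of -8.3 kcal/mol. For this class (413 counted steps), shifts run from -9.8 kcal/mol to -6.8 kcal/mol in eight cases of ten, with a median of -8.1 kcal/mol; among those counted, this step lies inside that span. On a further step of the class, the reaction energy at B3LYP-D3(BJ)/def2-SVP is estimated as the one at B3LYP/def2-SVP less 8.1 kcal/mol, allowing 1.7 kcal/mol, that span's farthest reach from its median; that margin is on the change of level alone. On this step: -61.4 kcal/mol less 8.1 kcal/mol gives -69.5 kcal/mol; the calculation at B3LYP-D3(BJ)/def2-SVP has -69.7 kcal/mol; 0.2 kcal/mol apart, inside the margin.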